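`CC(C)C[C:7]1=[CH:5][CH2:3][CH:9]=[C:2](C)[CH2:6]1`

I begin with the ring and what hangs on it. The ring has six carbons. C7 carries the isobutyl group and C2 carries the methyl group. C6 lies between those two substituted carbons, and it holds H6. C3 is the other saturated ring carbon, and it holds H3. Its neighbours C5 and C9 each carry one ring hydrogen. That is all I need from the drawing. Here is the step: `CC(C)C[C:7]1=[CH:5][CH2:3][CH:9]=[C:2](C)[CH2:6]1>>CC(C)C[c:7]1[cH:5][cH:3][cH:9][c:2](C)[cH:6]1.[H][H]`. As drawn, from left to right, this step is a loss of dihydrogen from a cyclohexa-1,4-diene to an arene.

Now I list what must change. H3-H6 forms. H3-C3 breaks. C6-H6 breaks. The double bonds as drawn are C7-C5 and C9-C2, and I keep them in view.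

Next I set down what a forecaster expected from these structures alone. From the structures one would expect both hydrogens to leave in one movement and join as they go. The forecaster reasoned that the path would run in a single stage. It expected the two carbon-hydrogen bonds to break in concert and the alkyl groups to matter little. The forecaster judged that the transition state should lie midway between the two ends because the bonds lost and gained should be of comparable strength. The forecaster reasoned that the barrier would be the price of largely breaking two carbon-hydrogen bonds. The forecaster thought alkyl substitution would lower that price only slightly.

Now I walk the path from the reactant end. I need a yardstick for energies and for bond changes. Barriers are counted from the minimum at the reactant end of the path; unless something else is named they are given in electronic energy, in the gas phase, at B3LYP-D3(BJ)/def2-SVP. By bond order is meant the Wiberg bond order in the IAO basis, by charge the IAO charge.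

I watch H3-H6, H3-C3 and C6-H6. At 1% of the stretch of the path in which the bonds change the electronic energy at B3LYP-D3(BJ)/def2-SVP in the gas phase is 21.2 kcal/mol above the minimum at the reactant end of the path, with H3-H6 at 1.64 Å (bond order 0.04), H3-C3 at 1.15 Å (0.87), C6-H6 at 1.15 Å (0.87).

Where does the transition state lie? The transition state comes at 35% of the stretch of the path in which the bonds change. The blind forecast that the transition state would be central holds: the three forming and breaking bonds have made 47% of their change in bond order at the transition state, on average: by that measure (under 40% early, over 60% late) it is central; where it lies on the way, in per cent of the stretch, is another measure.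

How high is the climb? It comes out as a barrier of 50.3 kcal/mol in electronic energy above the minimum at the reactant end of the path at ωB97M-V/def2-TZVP//B3LYP-D3(BJ)/def2-SVP in the gas phase. Beside it stands a barrier of 46.6 kcal/mol in electronic energy above the minimum at the reactant end of the path at B3LYP-D3(BJ)/def2-SVP in the gas phase. The blind forecast of 46.0 kcal/mol for the barrier in electronic energy above the minimum at the reactant end of the path at B3LYP-D3(BJ)/def2-SVP in the gas phase lies 0.6 kcal/mol under the calculated value and counts as a hit.

I stay with the two bonds to carbon. Do H3-C3 and C6-H6 change together or one after the other? Along the path H3-C3 and C6-H6 change together. The blind forecast that the two bonds would change together along the path is left without a verdict here.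

Now the shape of the path. The forecast that the path would run in one stage holds: the path has a single stage.

I look again at H3-H6, H3-C3 and C6-H6. At 75% of the stretch of the path in which the bonds change the electronic energy at B3LYP-D3(BJ)/def2-SVP in the gas phase is 31.3 kcal/mol above the minimum at the reactant end of the path, with H3-H6 at 0.77 Å (bond order 0.87), H3-C3 at 1.93 Å (0.09), C6-H6 at 1.92 Å (0.09). At 75% of that stretch the path is not yet at its end: the energy there lies 32.8 kcal/mol above the minimum at the product end of the path. The calculation gives a reaction energy of -1.5 kcal/mol in electronic energy between the minima at the two ends of the path at B3LYP-D3(BJ)/def2-SVP in the gas phase.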